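At the reactant end of the path the bonds of both molecules stand as drawn. The step as drawn is `Fc1c(F)c(F)c([N:3]=[N+:9]=[N-:1])c(F)c1F.O=C1NC(=O)[CH:4]=[CH:2]1>>O=C1NC(=O)[C@@H:4]2[N:1]=[N:9][N:3](c3c(F)c(F)c(F)c(F)c3F)[C@H:2]12`. As drawn, from left to right, this step is a 1,3-dipolar cycloaddition of an azide to an alkene.

In the azide, N3 carries the ring with five fluorine atoms, N9 is the central nitrogen with its formal positive charge, and N1 is the terminal nitrogen with its formal negative charge. In the other molecule, C2 and C4 are joined by a double bond, and each of them is bonded to one carbonyl carbon and one hydrogen. The two carbonyl carbons are linked through a nitrogen that bears a hydrogen, which closes a ring of five atoms. Comparing the two sides of the drawing, two bonds form: N3-C2 and N1-C4. They close a new ring of five atoms, N3, N9, N1, C4 and C2, which shares C2-C4 with the ring already present. C2-C4 drops to a single bond, and so does N3-N9. N1-N9 is drawn double on both sides. C2 and C4 become stereocentres in the drawn product, and the fluorinated ring stays on N3.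

What the drawing leaves open lies on the path between its two ends. The setting, unless another is named: electronic energy, B3LYP-D3(BJ)/def2-SVP, the gas phase, with a barrier measured from the complex of the two partners. Throughout, by bond order is meant the Wiberg bond order in the IAO basis, by charge the IAO charge.

The atoms to look at on the climb are N3 and C2, and beside them N1 and C4. Once 27% of the stretch of the path in which the bonds change lies behind, the electronic energy at B3LYP-D3(BJ)/def2-SVP in the gas phase has come to 12.8 kcal/mol above the complex of the two partners; N3-C2 measures 2.27 Å (bond order 0.17), N1-C4 measures 2.35 Å (0.17).

Where on the path does the transition state lie? The transition state is reached at 47% of the stretch of the path in which the bonds change. How far have N3-C2 and N1-C4 come at that saddle point? At the transition state the two forming bonds stand, on average, at 37% of their change in bond order; under 40% counts as early and over 60% as late, so it is early; the per cent of the stretch measures something else, the place on the way. How high does that saddle point stand? The calculation gives a 15.7 kcal/mol barrier in electronic energy above the complex of the two partners at B3LYP-D3(BJ)/def2-SVP in the gas phase. Beside it stands a 19.3 kcal/mol barrier in electronic energy above the complex of the two partners at ωB97M-V/def2-TZVP//B3LYP-D3(BJ)/def2-SVP in the gas phase.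

Do N3-C2 and N1-C4 change together, or one after the other? Along the path N1-C4 and N3-C2 change together. Along the path the bonds change in one stage.

Beyond the transition state the path goes on. The pairs to look at remain N3 with C2 and N1 with C4. Once 99% of the stretch of the path in which the bonds change lies behind, the electronic energy at B3LYP-D3(BJ)/def2-SVP in the gas phase has come to 11.9 kcal/mol below the complex of the two partners; N3-C2 measures 1.55 Å (bond order 0.89), N1-C4 measures 1.56 Å (0.92). At 99% of that stretch the path is not yet at its end: the energy there lies 5.6 kcal/mol above the minimum at the product end of the path. The step carries a reaction energy of -17.5 kcal/mol in electronic energy between the minima at the two ends of the path at B3LYP-D3(BJ)/def2-SVP in the gas phase.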